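At the reactant end of the path sits `C=[CH:2][N+:7](=C)/C(O)=[C-:3]/C`, and every bond is still as drawn. N7 carries the formal positive charge and holds three carbon groups: a vinyl group through C2, a methylene end through a double bond, and the carbon that bears the hydroxyl group. That last carbon is doubly bonded to C3, which carries a methyl group and the formal negative charge. So plus and minus are separated by a single carbon atom, and C2 and C3 are three bonds away from each other through N7 and that carbon.

The product is `C=[CH:2]/[C:3](C)=C(/O)[N:7]=C`. Reading one drawing against the other, the vinyl group has moved from nitrogen to carbon. C3-C2 forms. C2-N7 breaks. Both formal charges are gone in the product, N7 keeps its double bond to the methylene end, and C3 now stands in the middle of a chain with the vinyl group on one side and the hydroxyl-bearing carbon on the other.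

Three things are open for someone who wants to use this shift. How high is the climb? Where on the way does the top lie? And how do the two changing bonds stand at the top?

Two conventions are needed for what comes next: bond orders are Wiberg bond orders in the IAO basis and charges are IAO charges, and what follows is electronic energy at B3LYP-D3(BJ)/def2-SVP in the gas phase wherever nothing else is named, with each barrier counted from the minimum at the reactant end of the path.

The place to look is the triangle of C2, C3 and N7 at the top of the climb, where the vinyl carbon is held by both neighbours. In the calculation, 36% into the stretch of the path in which the bonds change, the electronic energy at B3LYP-D3(BJ)/def2-SVP in the gas phase stands at 14.8 kcal/mol above the minimum at the reactant end of the path; C3-C2 is 1.96 Å long (bond order 0.49), C2-N7 is 1.54 Å long (0.82). As for how the two bonds compare there, C3-C2 is further along than C2-N7 at the transition state. On the position of the top, judged by how far the bond changes have come, the transition state is early.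

The height of the climb itself comes out as a 14.8 kcal/mol barrier in electronic energy above the minimum at the reactant end of the path at B3LYP-D3(BJ)/def2-SVP in the gas phase. A single-point check on the same geometries returns a 14.5 kcal/mol barrier in electronic energy above the minimum at the reactant end of the path at ωB97M-V/def2-TZVP//B3LYP-D3(BJ)/def2-SVP in the gas phase.

Is there a resting place on the far side, a species in which the vinyl group hangs between the two atoms? On this the computed profile is plain: the path has a single stage.

What remains is the product end, where the thing to check is the distance between C2 and the nitrogen it left, and the energy of the uncharged chain. There, 100% into the stretch of the path in which the bonds change, the electronic energy at B3LYP-D3(BJ)/def2-SVP in the gas phase stands at 56.8 kcal/mol below the minimum at the reactant end of the path; C3-C2 is 1.49 Å long (bond order 1.01), C2-N7 is 2.65 Å long (0.01).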